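`C=CC[N+:7](=[CH2:9])[O-:2].O=[N+]([O-])[CH:4]=[CH2:3]>>C=CC[N:7]1[CH2:9][CH2:3][C@@H:4]([N+](=O)[O-])[O:2]1`

`C=CC[N+:7](=[CH2:9])[O-:2].C1CC1[CH:4]=[CH2:3]>>C=CC[N:7]1[CH2:9][CH2:3][C@@H:4](C2CC2)[O:2]1`

As drawn, from left to right, either reaction is a 1,3-dipolar cycloaddition of a nitrone to an alkene.

The nitro member and the cyclopropyl member start from one and the same nitrone. Its nitrogen N7 carries a formal positive charge, is double-bonded to the methylene carbon C9, is single-bonded to the oxygen O2 with its formal negative charge, and bears an allyl group. The carbon-carbon double bond of that allyl group is drawn unchanged from reactant to product. The partner in each case is a monosubstituted alkene, with a methylene end C3 and a carbon C4 that bears one hydrogen and the varied group. In both members two bonds form: C9-C3 joins the two methylene ends, and O2-C4 joins the nitrone oxygen to the substituted alkene carbon. C9-N7 drops to a single bond, and C3-C4 drops to a single bond. The one group that is changed sits on C4, an atom that gains a bond: a nitro group, attached through its nitrogen, in the nitro member, and a cyclopropyl ring, attached through one of its carbons, in the cyclopropyl member. Each product is a saturated five-membered ring of N7, C9, C3, C4 and O2, uncharged at N7 and O2 and drawn with one configuration at C4.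

No structure is optimised anew for either level: the geometries are those of B3LYP-D3(BJ)/def2-SVP; a barrier means, for both members, the height above the separated molecules; at 1.0 kcal/mol or less a gap counts as too close to call; electronic energy and the gas phase apply to every barrier here. The members are compared by their endo transition states, and the exo ones are left out. At M06-2X/def2-TZVP, the nitro member has a barrier of 6.3 kcal/mol and the cyclopropyl member one of 13.7 kcal/mol; the nitro member's is the lower by 7.4 kcal/mol. At ωB97M-V/def2-TZVP the barrier is 6.1 kcal/mol for the nitro member and 12.8 kcal/mol for the cyclopropyl member; between the two lies a gap of 6.7 kcal/mol, the nitro member being the lower. Going from M06-2X/def2-TZVP to ωB97M-V/def2-TZVP, the barrier of the nitro member moves by -0.2 kcal/mol, that of the cyclopropyl member by -0.9 kcal/mol; the cyclopropyl member's barrier less the nitro member's makes a gap of +7.4 kcal/mol before the change and of +6.7 kcal/mol after, a move of 0.7 kcal/mol. Across 268 counted pairs of 330 reactions in this class, the median size of a barrier's move is 0.7 kcal/mol, that of a gap's move 0.2 kcal/mol; 0.5 kcal/mol or less is the move of eight gaps in ten; of the 170 pairs whose gap is called at M06-2X/def2-TZVP, the order at ωB97M-V/def2-TZVP is the same in 159, the reverse in none and too close to call in 11; this pair is among those counted. For a further pair of this class, the gap at M06-2X/def2-TZVP carries over to ωB97M-V/def2-TZVP as it is, within 0.5 kcal/mol in eight cases of ten; against a gap's 0.2 kcal/mol, a barrier's own median move is 0.7 kcal/mol: twice as much or more; how true either level is lies outside these numbers. Worked on this pair: a move of 0.7 kcal/mol, beyond the allowance of 0.5 kcal/mol; the pair's order holds: the nitro member has the lower barrier at M06-2X/def2-TZVP and at ωB97M-V/def2-TZVP.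

How often such an estimate holds was counted on some computed cases of the class; for further cases it may hold less often.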